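`c1cc2c([c:5](n1)[O-:6])ccc(-c1cc(CN3C[C@@H](N)CC3)ccc1)c2.[CH3:8][Br:3]`

A: The bonds at stake are O6-C8 and C8-Br3, in this step: `c1cc2c([c:5](n1)[O-:6])ccc(-c1cc(CN3C[C@@H](N)CC3)ccc1)c2.[CH3:8][Br:3]>>[CH3:8][O:6][c:5]1nccc2cc(ccc12)-c1cccc(CN2CC[C@H](N)C2)c1.[Br-:3]`. O6-C8 forms and C8-Br3 breaks.

B: What sits on the reacting atoms?

A: C8 carries three hydrogens besides Br3. O6 holds the formal negative charge and is bonded to C5, a ring carbon next to the ring nitrogen.

B: What class of step is this, as drawn?

A: As drawn, the step is a substitution of halide by an aryloxide.

B: Then geometry. How long is C8-Br3 in the reactant, and what do the two reacting bonds measure at the saddle point?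

A: The reactant side has C8-Br3 at 1.97 Å at the path's start. The saddle point shows 2.01 Å for O6-C8 and 2.39 Å for C8-Br3 in the transition structure.

B: What is the angle at C8, between O6 and Br3?

A: The optimised structure shows O6-C8-Br3 at 176° at the saddle point.

B: And the new bond in the product?

A: The product side has O6-C8 at 1.45 Å at the product end.

B: How far has each bond changed at the saddle point? Does C5-O6 take part as well?

A: Here, Wiberg bond orders and charges were computed with GFN2-xTB. The computation returns a bond order of 0.33 for O6-C8 in the transition structure and a bond order of 0.56 for C8-Br3. The other bond at O6 has a bond order of 1.40 for C5-O6.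

B: Which partner gives electrons?

A: The substrate has given up charge at the transition state, and the bromomethane has taken up charge at the transition state.

B: That leaves the energy. How high is the barrier for this step?

A: The origin of both energies and geometries is OrbMol v2, a neural network potential. For the energies, numbers mean gas-phase free energy (Grimme's treatment of low modes, at 298 K and 1 atm), measured from the complex of the two partners, unless noted. This step comes out with a 13.9 kcal/mol barrier. The path began from a single initial conformer. The potential stands in for ωB97M-V with def2-TZVPD.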